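Which bonds change in this step, and what does its barrier tell about a further step of its class?

On the reacting atoms of `COC/[CH:8]=[O+:1]/[BH3-:7]>>COC[CH2:8][O:1][BH2:7]` sit a hydrogen and a methoxymethyl group at C8, and three hydrogens at B7, one of them H7. As drawn, from left to right, this step is a hydride shift from boron to carbon in the Lewis adduct of a borane and a carbonyl compound. The reactant is the adduct of borane with methoxyacetaldehyde: O1 carries a formal positive charge and is drawn doubly bonded to C8 and singly bonded to B7, which carries a formal negative charge. The ether oxygen stands on the carbon next to C8. The new bond H7-C8 forms and B7-H7 breaks. C8-O1 drops to a single bond. The product is neutral: O1 links C8 to B7, which bears two hydrogens, and C8 carries two hydrogens and the methoxymethyl group.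

Each barrier stands above the reactant at its lowest located minimum; every structure stays as optimised in the gas phase; a solvent model changes the energy alone; the barriers told here are electronic energies, all at B3LYP-D3(BJ)/def2-SVP. For this step a barrier of 14.4 kcal/mol in the gas phase stands beside one of 16.0 kcal/mol in a conductor-like polarizable continuum model of toluene: the change of medium shifts the barrier by +1.6 kcal/mol. In the class as counted, 257 steps, the median shift of the barrier is +1.5 kcal/mol; eight of ten lie between +1.1 kcal/mol and +1.9 kcal/mol; this step belongs to those counted and lies within that span. With a further step of the class in view, to get the barrier in the conductor-like model of toluene, add 1.5 kcal/mol to the one in the gas phase, the margin being 0.4 kcal/mol, the span's greatest distance from the median; that margin is on the change of medium alone. For the step at hand, 14.4 kcal/mol plus 1.5 kcal/mol gives 15.9 kcal/mol, beside 16.0 kcal/mol computed in the conductor-like model of toluene; the two lie 0.1 kcal/mol apart, inside the margin; had nothing been added, 1.6 kcal/mol would lie between the two.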